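How high is the barrier for this step, and which number deserves that name?

Start with the drawing: `CC(=O)c1ccc([C:6]2=[C:8](C#N)[C@@H:4]3O[C@H:3]2[CH:1]=[CH:5]3)cc1>>CC(=O)c1ccc(-[c:6]2[c:8](C#N)[cH:4]o[cH:3]2)cc1.[CH:5]#[CH:1]`. On the left, the bridgehead carbons C3 and C4 each carry one hydrogen and share the ring oxygen. C3 is also bonded to C6, which bears the aryl ring with its acetyl group. C4 is also bonded to C8, which bears the cyano group. C6 and C8 are joined by a double bond. C1 and C5 form a bare two-carbon bridge, with a double bond between them and one hydrogen on each. C4-C5 breaks and C3-C1 breaks, and the bridge leaves as the alkyne on the right. As drawn, from left to right, this step is a retro-Diels-Alder loss of an alkyne from a 7-oxanorbornadiene to a furan.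

What would one expect from the structures alone? The forecaster reasoned that opening the bicyclic frame should release energy. The forecaster thought the new furan would gain from conjugation with the cyano group and the aryl ring. The forecaster argued that trading two sigma bonds for two pi bonds would count against the product side. The forecaster judged bare acetylene to be a poor fragment to expel. The forecaster concluded that the two sides would lie close in energy, with the right side slightly uphill. For the barrier, the forecaster assumed that the bicyclic frame already had its orbitals well aligned. It expected the cyano group to polarize the transition state and to lower the barrier somewhat.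

Now to the calculation. What follows is electronic energy at ωB97M-V/def2-TZVP on geometries from B3LYP-D3(BJ)/def2-SVP in the gas phase wherever nothing else is named, with each barrier counted from the reactant at its lowest located minimum. The calculation finds a barrier of 43.5 kcal/mol in electronic energy above the reactant at its lowest located minimum at ωB97M-V/def2-TZVP//B3LYP-D3(BJ)/def2-SVP in the gas phase. On the height of this saddle point, the blind forecast of 32.0 kcal/mol for the barrier in electronic energy above the reactant at its lowest located minimum at ωB97M-V/def2-TZVP//B3LYP-D3(BJ)/def2-SVP in the gas phase came out 11.5 kcal/mol too low.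

From where else can the count begin? The path has a starting point of its own, and from that end the computed climb is a barrier of 43.5 kcal/mol in electronic energy above the minimum at the reactant end of the path at ωB97M-V/def2-TZVP//B3LYP-D3(BJ)/def2-SVP in the gas phase.

Now keep the geometries and change the level. On the geometries optimised at B3LYP-D3(BJ)/def2-SVP, the saddle point's and those of the minima on both sides, the barrier in electronic energy above the reactant at its lowest located minimum in the gas phase comes to 39.9 kcal/mol at B3LYP-D3(BJ)/def2-SVP, 42.1 kcal/mol at B3LYP/6-31G(d), 38.2 kcal/mol at B3LYP-D3(BJ)/def2-TZVP, 45.1 kcal/mol at ωB97X-D/6-311+G(d,p) and 43.5 kcal/mol at ωB97M-V/def2-TZVP. Measured against the geometry's own level, in electronic energy in the gas phase, the change from B3LYP-D3(BJ)/def2-SVP to B3LYP/6-31G(d)//B3LYP-D3(BJ)/def2-SVP raises the barrier, counted from the reactant at its lowest located minimum, by 2.2 kcal/mol. In electronic energy in the gas phase, the change from B3LYP-D3(BJ)/def2-SVP to B3LYP-D3(BJ)/def2-TZVP//B3LYP-D3(BJ)/def2-SVP lowers the barrier, counted from the reactant at its lowest located minimum, by 1.6 kcal/mol. In electronic energy in the gas phase, the change from B3LYP-D3(BJ)/def2-SVP to ωB97X-D/6-311+G(d,p)//B3LYP-D3(BJ)/def2-SVP raises the barrier, counted from the reactant at its lowest located minimum, by 5.2 kcal/mol.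

Last comes the place where the step leads. The step has a reaction energy in electronic energy between the minima at the two ends of the path at ωB97M-V/def2-TZVP//B3LYP-D3(BJ)/def2-SVP in the gas phase that comes to 15.7 kcal/mol. The same path carries a reaction energy in electronic energy between the minima at the two ends of the path at B3LYP-D3(BJ)/def2-SVP in the gas phase that comes to 15.2 kcal/mol. The two sides show a reaction energy in electronic energy between the separate, relaxed molecules of the two sides at ωB97M-V/def2-TZVP//B3LYP-D3(BJ)/def2-SVP in the gas phase that comes to 19.2 kcal/mol. The blind forecast of 4.0 kcal/mol for the reaction energy in electronic energy between the separate, relaxed molecules of the two sides at ωB97M-V/def2-TZVP//B3LYP-D3(BJ)/def2-SVP in the gas phase came out 15.2 kcal/mol too low.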